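`F[Si:8](F)(F)[CH2:2]/[CH:3]=[CH:5]/c1ccc(Cl)cc1`

Si8-C5 forms and Si8-C2 breaks in `F[Si:8](F)(F)[CH2:2]/[CH:3]=[CH:5]/c1ccc(Cl)cc1>>F[Si:8](F)(F)[C@@H:5](c1ccc(Cl)cc1)[CH:3]=[CH2:2]`. As drawn, from left to right, this step is a 1,3-silyl shift of an allylsilane. Let us take the drawing slowly, with everyone at the board. On the left, the trifluorosilyl group hangs on C2, the methylene carbon. C2 is joined by a single bond to C3, C3 is joined by a double bond to C5, and C5 carries the chlorophenyl ring. On the right, Si8 stands on C5, so C5 carries both the ring and the silyl group, and it has become a stereocentre. C2 has turned into a terminal methylene end, double-bonded to C3. So the drawing asks for two changes along the carbon chain: C2-C3 rises to a double bond and C3-C5 drops to a single bond. Si8 keeps its three fluorines on both sides and the chlorine stays on the ring, so we leave those atoms alone on the board. Our attention belongs to the chain of C2, C3 and C5, with Si8 exchanging one end of it for the other.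

We agree now on how to read whatever we write beside these atoms. For the whole discussion, read every energy as electronic energy at B3LYP-D3(BJ)/def2-SVP in the gas phase unless the sentence names something else, and every barrier as measured from the minimum at the reactant end of the path. For the bonds, bond orders are Wiberg bond orders in the IAO basis. The path has a single stage.

Where does the transition state lie? The transition state comes at 54% of the stretch of the path in which the bonds change. Judged by how far the bond changes have come at the transition state, 53% on average (under 40% early, over 60% late), the transition state is central; the per cent of the stretch says where it lies on the way, which is another measure.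

What do Si8-C5 and Si8-C2 look like there? 54% of the way along the stretch of the path in which the bonds change the electronic energy at B3LYP-D3(BJ)/def2-SVP in the gas phase lies 47.3 kcal/mol above the minimum at the reactant end of the path; Si8-C5 measures 2.18 Å (bond order 0.34), Si8-C2 measures 2.23 Å (0.30).

How high is the barrier for carrying Si8 from C2 to C5? The calculation finds a barrier of 47.3 kcal/mol above the minimum at the reactant end of the path, in electronic energy at B3LYP-D3(BJ)/def2-SVP in the gas phase. Beside it we write a barrier of 47.5 kcal/mol above the minimum at the reactant end of the path, in electronic energy at ωB97M-V/def2-TZVP//B3LYP-D3(BJ)/def2-SVP in the gas phase.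

Where do Si8-C5 and Si8-C2 stand once the path has passed the top? 98% of the way along the stretch of the path in which the bonds change the electronic energy at B3LYP-D3(BJ)/def2-SVP in the gas phase lies 26.8 kcal/mol above the minimum at the reactant end of the path; Si8-C5 measures 1.89 Å (bond order 0.75), Si8-C2 measures 2.74 Å (0.07).

At 98% of that stretch the path is not yet at its end: the energy there lies 20.8 kcal/mol above the minimum at the product end of the path. Between the two ends, the calculation gives a reaction energy between the minima at the two ends of the path, in electronic energy at B3LYP-D3(BJ)/def2-SVP in the gas phase that comes to 6.0 kcal/mol.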